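Three bonds have to change in `CC(C)(C)[CH2:7][C:8](=O)[CH:6]=[N+:3]=[N-:1]>>CC(C)(C)[CH2:7][CH:6]=[C:8]=O.[N:3]#[N:1]`: C7-C6 has to be made, while C7-C8 and C6-N3 have to be broken. As drawn, from left to right, this step is a Wolff rearrangement. The left side is one molecule, a diazo ketone. Its chain runs from a tert-butyl group to the methylene carbon C7, then to the carbonyl carbon C8, then to C6, which carries one hydrogen and the diazo group. In that group N3 is the nitrogen bonded to C6 and has the formal plus charge, and N1 is the terminal nitrogen with the formal minus charge. The right side holds two molecules: the ketene `CC(C)(C)[CH2:7][CH:6]=[C:8]=O` and dinitrogen `[N:3]#[N:1]`. C7, with its two hydrogens and the tert-butyl group, passes from C8 to C6. C8-C6, a single bond in the diazo ketone, rises to a double bond. N3-N1 is drawn double in the diazo group and triple in dinitrogen. In the ketene, C6 has three partners: C7, its hydrogen and C8. C8 has two partners, C6 and the oxygen, with a double bond to each. Both levels are run on one set of geometries, from B3LYP-D3(BJ)/def2-SVP; by reaction energy is meant the difference between the separate, relaxed molecules of the two sides; the energies are electronic, in the gas phase. The reaction energy of this step is -32.2 kcal/mol at M06-2X/def2-TZVP, -33.5 kcal/mol at ωB97M-V/def2-TZVP: a shift of -1.3 kcal/mol. For this class (110 counted steps), the median shift is -1.4 kcal/mol, with eight of ten between -1.6 kcal/mol and -1.2 kcal/mol; this step is among those counted and lies inside that span. For a further step in this class, the reaction energy at ωB97M-V/def2-TZVP is estimated as the one at M06-2X/def2-TZVP less 1.4 kcal/mol, give or take 0.2 kcal/mol, as far as that span reaches from the median; that margin is on the change of level alone. On this step: -32.2 kcal/mol less 1.4 kcal/mol gives -33.6 kcal/mol; the calculation at ωB97M-V/def2-TZVP has -33.5 kcal/mol, 0.1 kcal/mol away, inside the margin.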